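Which groups sit on or next to the reacting atoms? Drawn with its labels, the step is `COC(=O)[C:5]1=[C:7](c2cccc(Cl)c2)[N:9](C)[C:1](=[O:8])[C:3]1=[O:4]>>COC(=O)[C:5](/[C:7](c1cccc(Cl)c1)=[N:9]/C)=[C:3]=[O:4].[C-:1]#[O+:8]`.

The step drawn here, read from left to right, is a loss of carbon monoxide from a pyrrole-2,3-dione to an imidoylketene.

What does the reactant carry? Its five-membered ring holds four carbons and one nitrogen. N9 bears a methyl group. C7 bears a phenyl ring with a chlorine atom meta to the point of attachment. C5 bears the methyl ester group. C1 and C3 are neighbouring carbonyl carbons of the ring, C1 with O8 and C3 with O4. C1 is bonded to N9 on one side and to C3 on the other, and the ring's carbon-carbon double bond joins C5 and C7.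

Which bonds are lost? Two bonds break, N9-C1 and C1-C3, and they are the two ring bonds at C1. The ring is open once both are gone, and one molecule has become two. C1 departs with O8 as carbon monoxide, where C1-O8 is drawn as a triple bond, with a formal negative charge on C1 and a formal positive charge on O8.

What is new in the open-chain product? N9-C7 rises to a double bond, and N9 is bonded to C7 and its methyl group alone. C3-C5 rises to a double bond, and C5-C7 drops to a single bond. C3 is the ketene carbon, bonded to C5 and O4 alone, with C3-O4 drawn double on both sides of the arrow. C5 bears the ester group and C7, and C7 bears the chlorinated phenyl ring.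

Counted from the reactant at its lowest located minimum: electronic energies, gas phase, geometries from B3LYP-D3(BJ)/def2-SVP throughout. This step's barrier reads 42.4 kcal/mol at M06-2X/def2-TZVP and 42.4 kcal/mol at ωB97M-V/def2-TZVP, a move by 0.0 kcal/mol. Of its class 176 steps are computed alike: for them that move has a median of +0.1 kcal/mol, and eight of ten lie between -0.3 kcal/mol and +0.5 kcal/mol: this step lies inside that span. Between M06-2X/def2-TZVP and ωB97M-V/def2-TZVP the class's median move is small, +0.1 kcal/mol: on a next step of this class computed alike it is the allowance that counts: 0.4 kcal/mol around the barrier at M06-2X/def2-TZVP with the median added, as in eight of ten or more of these steps. For this step too the sum came within the allowance: 42.5 kcal/mol, 0.1 kcal/mol from its barrier at ωB97M-V/def2-TZVP; with nothing added the two barriers lie 0.0 kcal/mol apart; this step is one of the 176 steps counted.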